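Start with what sits on and next to the reacting atoms, as drawn: `CN(C)C(=O)c1cc[c:8](-[c:6]2[n:9][o:3][c:7](=O)[o:1]2)cn1>>CN(C)C(=O)c1cc[c:8]([N:9]=[C:6]=[O:1])cn1.O=[C:7]=[O:3]`. C8 is a ring carbon of a pyridine. Each of its two ring neighbours carries one hydrogen, and one of these two neighbours is bonded to the ring nitrogen. Straight across the pyridine from C8 stands the dimethylamide group, joined through its carbonyl carbon to the ring carbon next to the ring nitrogen. Keep the picture simple: ring nitrogen, amide-bearing carbon, and C8 opposite that carbon. The third substituent position of C8 holds the dioxazolone, attached through C6. The dioxazolone is a five-membered ring. Going round it gives C6, N9, O3, C7, O1 and back to C6. C6 has three neighbours: C8, N9 and O1. C7 sits between O3 and O1 and bears the carbonyl oxygen outside the ring. N9 has C6 and O3 as its neighbours, and O3 has N9 and C7. The whole molecule is drawn with no formal charges.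

The step drawn here, read from left to right, is a loss of carbon dioxide from a dioxazolone to an isocyanate (the Lossen type).

Now the bonds, atom by atom. On the pyridine side, C8-N9 forms as a new bond and C8-C6 breaks, so C8 trades C6 for N9 as its neighbour outside the ring. Inside the dioxazolone, N9-O3 breaks and C7-O1 breaks, which opens the five-membered ring at two places. That makes one bond formed and three broken. C6-O1 rises to a double bond, and O3-C7 rises to a double bond. The pieces then fall apart into two molecules. C6 stays bonded to N9 and O1, and with C8 now on N9 this chain is the isocyanate `CN(C)C(=O)c1ccc(N=C=O)cn1`. C7 leaves with O3 and with its carbonyl oxygen as carbon dioxide, `O=C=O`. The dimethylamide group and the ring nitrogen stand in the same places on both sides of the arrow.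

Counted from the minimum at the reactant end of the path, the energies are electronic, at B3LYP-D3(BJ)/def2-SVP in the gas phase; how far a bond has come is measured by the share made of its change in Wiberg bond order from end to end of the path. This step's barrier is 42.4 kcal/mol and its reaction energy -47.0 kcal/mol. At the saddle point C8-N9 measures 2.15 Å (bond order 0.16), C8-C6 measures 1.53 Å (bond order 0.85), N9-O3 measures 1.92 Å (bond order 0.36) and C7-O1 measures 2.16 Å (bond order 0.18). On the mean the four forming and breaking bonds have come 45% of their way at the saddle point; the 206 steps of its class computed alike show a median of 45%, eight of ten between 44% and 46%: this step lies at that median. Halved at the median of their reaction energies, -46.1 kcal/mol, these steps show a median of 45% at the saddle points of the more downhill half and of 45% in the other half: within a point of each other: in this class the two halves do not part; this step is of the more downhill half. Over 116 classes computed alike the classes' saddle points lie at a median of 27% in the most downhill third of the classes, by their median reaction energies (-107.7 kcal/mol to -31.9 kcal/mol), of 40% in the middle third and of 51% in the third at the uphill end (-6.0 kcal/mol to +37.8 kcal/mol); this step's class, at -46.1 kcal/mol, stands in the first third; for related steps textbooks know this direction, the more downhill the earlier the saddle point, as the Hammond postulate. In this step's class the bonds have come within one point of the class's median in eight of ten or more of the steps: so much to allow for on a next step of the class.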